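Look with me at the groups on the reacting atoms in this drawing: `C[CH2:3]O.C=[CH:4][NH:9]N>>C=[CH:4][CH:3](C)O.N[NH2:9]`. A class here gathers steps in which the same bonds change; in this step a carbon-carbon bond forms, a hydrogen-nitrogen bond forms, a carbon-hydrogen bond breaks and a carbon-nitrogen bond breaks; its fellow members are steps that start from two molecules, from a public data set, recomputed here. The class takes in which changing bonds share an atom and leaves out all else in a structure; in size the members go up to 10 non-hydrogen atoms.

What sits on C3 in `C[CH2:3]O`, which is ethanol? A methyl group, a hydroxyl group, a second hydrogen and H3, the hydrogen that changes partner. And what about `C=[CH:4][NH:9]N`, vinylhydrazine? Its C4 carries one hydrogen and a double bond to a terminal methylene, and it is joined to N9, which bears one hydrogen and an amino group. Where do the heteroatoms stand? The oxygen is bonded directly to C3, one of the reacting carbons, while N9 is itself a reacting atom, with the second nitrogen right next to it. Both reactants are neutral and open-chain as drawn.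

Which bonds change, and between which atoms? On the ethanol side, C3-H3 breaks; on the other side, N9-C4 breaks. The new partners are these: the H3-N9 bond forms, and the C3-C4 bond forms. At the saddle point, C3, H3, N9 and C4 make up a ring of four atoms. What is new in the products? In `C=[CH:4][CH:3](C)O`, C3 now bears a vinyl group in the place of H3. In `N[NH2:9]`, hydrazine, N9 now bears the former H3 in the place of C4.

Both barriers are electronic energies in the gas phase, counted from the separated molecules, on geometries from B3LYP-D3(BJ)/def2-SVP. This step's barrier is 83.3 kcal/mol at M06-2X/def2-TZVP and 83.0 kcal/mol at ωB97M-V/def2-TZVP: it moves by -0.3 kcal/mol. The class's own record, 130 steps computed alike: a median move of 0.0 kcal/mol, eight of ten from -0.9 kcal/mol to +0.5 kcal/mol: this step lies inside that span. In the median the class hardly moves, by 0.0 kcal/mol: what matters is the allowance; the barrier at ωB97M-V/def2-TZVP of a next step computed alike is estimated by its barrier at M06-2X/def2-TZVP with the class's median added, give or take 0.9 kcal/mol: it held in eight of ten or more of these steps. This step itself: 83.3 kcal/mol at M06-2X/def2-TZVP against 83.0 kcal/mol at ωB97M-V/def2-TZVP, 0.3 kcal/mol apart; with the median added 83.3 kcal/mol, 0.3 kcal/mol apart: within the allowance. The 130 steps counted include this step.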